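We begin where the forecaster begins: with the structures, the bonds that change, the level, the medium, and no number of the calculation in view. Here is the step on our board: `C[C:4]1=[C:2](Oc2ccccc2)[C:8](=[O:10])[C:7](=[O:9])[O:3]1>>C[C:4]([C:2](Oc1ccccc1)=[C:8]=[O:10])=[O:3].[C-:7]#[O+:9]`. As drawn, from left to right, this step is a loss of carbon monoxide from a furan-2,3-dione to an alpha-oxoketene.

Let us walk round the ring. It has five atoms: O3, C4, C2, C8 and C7. C4 carries the methyl group and C2 the phenoxy group, while C8 and C7 each carry an oxygen outside the ring, O10 and O9. Two bonds break, O3-C7 and C7-C8, so C7 leaves with O9 as carbon monoxide, and C7-O9 rises to a triple bond. What stays behind reorganises: O3-C4 rises to a double bond, C2-C4 drops to a single bond, and C8-C2 rises to a double bond, which gives the ketene unit at C8 and O10.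

Now the forecaster's reasoning. The forecaster expected the triple bond of the leaving fragment to help the step along. It reasoned that the lone pair on the phenoxy oxygen would donate into the developing ketene system. It also reasoned that the methyl group would support the developing carbonyl at C4 and O3. The forecaster concluded that both groups would push the barrier down from that of an unsubstituted ring. From these considerations the forecaster guessed a figure for the barrier.

The two bonds to C7 were the next concern. O3-C7 should start short, as an ester-type bond. C7-C8 should start longer and weaker, as a single bond between two carbonyl carbons. At the transition state the forecaster expected both bonds to be well stretched, with C7-C8 slightly the longer. It expected O3-C7 to stretch more in relative terms, since the carbonyl at O3 should form as that bond gives way. The transition state should then sit in the middle of the path, with both bonds extended and the carbon monoxide still bound.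

Time to turn to the calculation, and to energies. Unless something else is named, an energy here is an electronic energy at ωB97M-V/def2-TZVP on geometries from B3LYP-D3(BJ)/def2-SVP in the gas phase, and a barrier is counted from the reactant at its lowest located minimum. We write the balance of the whole step on the board first: the calculation arrives at a reaction energy in electronic energy between the separate, relaxed molecules of the two sides at ωB97M-V/def2-TZVP//B3LYP-D3(BJ)/def2-SVP in the gas phase that comes to 19.4 kcal/mol. How high is the saddle point on the way there? In the calculation, the barrier in electronic energy above the reactant at its lowest located minimum in the gas phase, always with the saddle point and the minima on both sides as optimised at B3LYP-D3(BJ)/def2-SVP, comes to 30.6 kcal/mol at B3LYP-D3(BJ)/def2-SVP, 30.0 kcal/mol at M06-2X/6-311+G(d,p), 35.2 kcal/mol at PBE0-D3(BJ)/def2-TZVP, 35.9 kcal/mol at ωB97X-D/def2-SVP and 30.1 kcal/mol at ωB97M-V/def2-TZVP. The blind forecast of 31.0 kcal/mol for the barrier in electronic energy above the reactant at its lowest located minimum at ωB97M-V/def2-TZVP//B3LYP-D3(BJ)/def2-SVP in the gas phase was 0.9 kcal/mol too high, which counts as a hit.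

We can also put a continuum around the molecule and look again at the climb. Going from the gas phase to the SMD (solvation model based on density) continuum model of toluene at B3LYP-D3(BJ)/def2-SVP, in electronic energy, raises the barrier, counted from the reactant at its lowest located minimum, by 3.0 kcal/mol. Going from the gas phase to the SMD (solvation model based on density) continuum model of acetonitrile at B3LYP-D3(BJ)/def2-SVP, in electronic energy, raises the barrier, counted from the reactant at its lowest located minimum, by 5.1 kcal/mol.

Back to the geometry, and to the two bonds at C7. Where do they begin? The optimised structure has O3-C7 measuring 1.39 Å at the reactant end of the path and C7-C8 measuring 1.56 Å. At the saddle point we read O3-C7 measuring 2.16 Å at the transition state; the forecast of 1.95 Å for O3-C7 was 0.21 Å too short. The other ring bond shows C7-C8 measuring 2.15 Å. The forecast of 2.02 Å for C7-C8 was 0.13 Å too short, which counts as a hit.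

Next we look at the electrons. The bond orders are of Wiberg's kind, in the IAO basis and the charges are IAO charges, at B3LYP-D3(BJ)/def2-SVP. For the two breaking bonds, the bond order of C7-C8 at the transition state, 0.30, is larger than that of O3-C7, 0.20. Around the remaining atoms, the saddle point has C8-C2 with a bond order of 1.42 at the transition state and C8-O10 with a bond order of 1.98. The acetyl end shows O3-C4 with a bond order of 1.64 and C2-C4 with a bond order of 1.14, and the departing fragment has C7-O9 with a bond order of 2.42.

On the charges, we go atom by atom. We find 0.47 e on C7 at the reactant end of the path, and then 0.25 e on C7 at the transition state. The ring oxygen has -0.32 e on O3 at the reactant end of the path, and then -0.41 e on O3 at the transition state. The neighbour that stays behind has 0.27 e on C8 at the reactant end of the path, and then 0.41 e on C8 at the transition state.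

Now we turn the bond orders into distance covered. O3-C7 has covered 81% of the way to its product bond order, and C7-C8 has covered 65% of the way to its product bond order. At the transition state, O3-C7 is further along than C7-C8, and along the path O3-C7 changes before C7-C8. The path runs in one stage, and the two breaking bonds have made 73% of their change in bond order on average at the transition state. That brings us to the look of the saddle point: the blind forecast that the transition state would be central does not hold: the transition state is late.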